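How high is the barrier in this amide? We turn to the drawing: `c1cc2c(o/c(=[N:2]\[H])[c:6]([C:1](=[O:7])[NH:5][c:8]3[c:3](C#N)ncn3-c3ccccc3)[cH:9]2)c(c1)OC` We see a chromene ring with a methoxy group on its benzene part and an imine, N2, on the ring carbon beside the ring oxygen. The neighbouring ring carbon, C6, carries the carbonyl carbon C1 with its oxygen O7. C1 is bonded to N5, which holds H5 and the imidazole carbon C8, and that imidazole ring bears a phenyl group and a cyano group. The moving part is C1-N5. No bond forms or breaks: this is a rotation about the carbon-nitrogen bond in an N-aryl amide. We set a forecast against a calculation here. Energies and geometries rest on OrbMol v2, which is a neural network potential.

The forecaster saw the structures, the kind of step and a remark on the starting form, and no number. It read the start as the unfavourable cis-type amide, with H5 beside O7 and the heavy ring at C8 pressed back toward the chromene ring, gaining no useful hydrogen bond. It pictured the end as the usual trans-type amide, where H5 turned toward N2, whose lone pair faces the amide, and donated a strong hydrogen bond that closed a ring and let the whole system lie flat. It therefore put the end well below the start, with part of the gain from the intrinsic amide preference and the rest from that hydrogen bond and relieved crowding. For the barrier it reasoned that twisting breaks the amide resonance, already weakened by the electron-poor ring on nitrogen and by the carbonyl's link to the chromene, and it took a normal trans-side barrier, less the exothermicity and some strain in the start. At the saddle it had the nitrogen lone pair out of touch with the carbonyl, and it stretched C1-N5 accordingly.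

We turn to the calculation. OrbMol v2 aims to copy ωB97M-V in def2-TZVPD. We begin with the energies. The zero is the first minimum, in gas-phase electronic energy. We read a barrier of 11.5 kcal/mol. One initial conformer lies behind the barrier. The guess for the barrier, 11.0 kcal/mol, came out 0.5 kcal/mol too low. The second minimum sits 7.9 kcal/mol below the first, which leaves 19.4 kcal/mol for the reverse step. On end minus start the forecaster said -9.0 kcal/mol, which is 1.1 kcal/mol too low.

Now we follow the atoms. The side of O7 is held by H5 at the outset and by C8 at the finish. At the top the torsion angle O7-C1-N5-H5 comes to 51°; it is about -10° at the outset and about 175° at the finish, and the torsion angle O7-C1-N5-C8 is about -170° at the outset, -72° at the top and about 0° at the finish. At the top both groups on N5 lean toward O7, one on each face of the carbonyl plane. C1-N5 passes from 1.39 Å at the outset to 1.46 Å at the top and to 1.36 Å at the finish. For the axis at the saddle point the guess stood at 1.43 Å, 0.03 Å too short. At the outset the sum of the three bond angles at N5 is 357°, at the top about 335°, at the finish 360°. At the top the distance H5···N2 comes to 3.2 Å; it is 4.5 Å at the outset and 1.9 Å at the finish. C6-C1 turns as well on the way: the twist about C6-C1 (zero when flat) is about 65° at the outset, about 45° at the top and about 0° at the finish. The departure from flat about N5-C8 reads about 70° at the top, against about 70° at the outset and about 60° at the finish. The guess that the whole system would lie flat at the finish did not hold for the imidazole ring. One limit remains. Only one of the two ways over the top was computed.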